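`CC(C)(C)O[C@:3]1(C)[CH:5]=[CH:9][CH2:1]1`

What happens to the barrier of this ring opening when the tert-butoxy group on C3 is replaced by an isobutyl group? The two reactions, for later reference: `CC(C)(C)O[C@:3]1(C)[CH:5]=[CH:9][CH2:1]1>>CC(C)(C)O/[C:3](C)=[CH:5]/[CH:9]=[CH2:1]` and `CC(C)C[C@@:3]1(C)[CH:5]=[CH:9][CH2:1]1>>CC(C)C/[C:3](C)=[CH:5]/[CH:9]=[CH2:1]`. Each reactant is a four-membered ring with one double bond, and in each product the four ring carbons have become an open chain with two double bonds. The ring atoms run C3, C5, C9, C1. C3 carries a methyl group and the varied group, C5 and C9 are the two carbons of the ring double bond, and C1 is the methylene end. One bond goes outright: C3-C1 breaks. Then C3-C5 rises to a double bond, C9-C1 rises to a double bond, and C5-C9 drops to a single bond.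

The change sits directly on a reacting atom: C3 is one end of the breaking bond and also one end of a new double bond. The atom attached to C3 is an oxygen in the tert-butoxy member and a methylene carbon in the isobutyl member. Open points: how high is the barrier in each member, how far has the breaking bond come at the transition state, what charge sits on its two ends, and where does the step end?

Before writing any energy down, the convention: energies are given in electronic energy at ωB97M-V/def2-TZVP//B3LYP-D3(BJ)/def2-SVP in the gas phase, unless something else is named, and a barrier is counted from the reactant at its lowest located minimum. Barrier to start with. In the calculation, from the tert-butoxy member to the isobutyl member the barrier in electronic energy above the reactant at its lowest located minimum at ωB97M-V/def2-TZVP//B3LYP-D3(BJ)/def2-SVP in the gas phase goes up by 10.7 kcal/mol, from 28.7 kcal/mol to 39.4 kcal/mol. Worth keeping beside that, the barrier in electronic energy above the reactant at its lowest located minimum at B3LYP-D3(BJ)/def2-SVP in the gas phase for the tert-butoxy member, 24.6 kcal/mol, is lower than that for the isobutyl member, 35.9 kcal/mol.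

Now the transition states, one member beside the other. For everything on bonds and charges, bond orders are Wiberg bond orders in the IAO basis and charges are IAO charges, at B3LYP-D3(BJ)/def2-SVP. The change sits on C3, and the bond to ask about is C3-C1. The share of its change in bond order that C3-C1 has made at the transition state of the tert-butoxy member, 50%, and that at the transition state of the isobutyl member, 47%, are about the same. Along the path, the transition state is central in both members.

The step ends at the open chain, `[CH2:1]=[CH:9]/[CH:5]=[C:3](\C)OC(C)(C)C` for the tert-butoxy member and `[CH2:1]=[CH:9]/[CH:5]=[C:3](\C)CC(C)C` for the isobutyl member, with C3 now doubly bonded to C5 and C1 a terminal methylene. For the step as a whole, the reaction energy in electronic energy between the separate, relaxed molecules of the two sides at ωB97M-V/def2-TZVP//B3LYP-D3(BJ)/def2-SVP in the gas phase for the tert-butoxy member, -12.8 kcal/mol, is lower than that for the isobutyl member, -11.0 kcal/mol.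

Back to the transition state and the two ends of the breaking bond. Take C3, the atom with the varied group: the charge on C3 at the transition state of the tert-butoxy member, 0.24 e, is more positive than that at the transition state of the isobutyl member, 0.07 e. At the methylene end, the charge on C1 at the transition state of the isobutyl member, -0.29 e, is more positive than that at the transition state of the tert-butoxy member, -0.33 e. Does the barrier go along with the charge on C1 at the transition state?

In this pair the lower barrier in electronic energy above the reactant at its lowest located minimum at ωB97M-V/def2-TZVP//B3LYP-D3(BJ)/def2-SVP in the gas phase goes with the more negative charge on C1 at the transition state.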